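`CCC(=O)c1cc[c:1](-[c:8]2[n:9][o:3][c:7](=O)[o:2]2)cn1`

The starting molecule is a pyridine ring with two groups opposite each other across the ring: a propanoyl group on the ring carbon next to the ring nitrogen, and at C1 a five-membered ring built from C8, N9, O3, C7 and O2: `CCC(=O)c1cc[c:1](-[c:8]2[n:9][o:3][c:7](=O)[o:2]2)cn1>>CCC(=O)c1cc[c:1]([N:9]=[C:8]=[O:2])cn1.O=[C:7]=[O:3]`.

The step drawn here, read from left to right, is a loss of carbon dioxide from a dioxazolone to an isocyanate (the Lossen type).

C1 is a ring carbon with no hydrogen, and its one partner outside the pyridine ring is C8. Each ring neighbour of C1 carries a hydrogen, and one of these two neighbours is bonded to the ring nitrogen. C8 has three partners, C1, N9 and O2, and is drawn with a double bond to N9. N9 has C8 and O3 as its neighbours. O3 links N9 to C7. C7 is a carbonyl carbon, with a double bond to an oxygen that carries no label and single bonds to O3 and O2. O2 closes the five-membered ring back to C8.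

On the right stand two molecules. One is a pyridine with the propanoyl group and, on C1, an isocyanate group, in which C8 stands between N9 and O2 with a double bond to each. The other is carbon dioxide, made of C7, O3 and the unlabelled oxygen. C1-N9 is the new bond. C1-C8 breaks, so C1 passes from C8 to N9. N9-O3 breaks and C7-O2 breaks, which opens the five-membered ring and divides it into two parts. C8-O2 rises to a double bond, and O3-C7 rises to a double bond.

A reaction energy is the difference between the separate, relaxed molecules of the two sides; one set of geometries, optimised at B3LYP-D3(BJ)/def2-SVP, serves both levels; all energies are electronic energies in the gas phase. The reaction energy of this step is -43.1 kcal/mol at B3LYP-D3(BJ)/def2-SVP, -39.6 kcal/mol at ωB97M-V/def2-TZVP; that is a shift of +3.5 kcal/mol. In this class, with 256 steps counted, shifts run from +2.8 kcal/mol to +3.5 kcal/mol in eight cases of ten, with a median of +3.1 kcal/mol; this step, one of those counted, lies at the upper end of that span. For a further step of this class, the class's rule gives that step's reaction energy at ωB97M-V/def2-TZVP as the one at B3LYP-D3(BJ)/def2-SVP plus 3.1 kcal/mol, allowing 0.4 kcal/mol, as far as that span reaches from the median; it is the shift's spread that the margin measures: how near either level comes to the true value is another matter. This step by the rule: -43.1 kcal/mol plus 3.1 kcal/mol comes to -40.0 kcal/mol; the calculation at ωB97M-V/def2-TZVP has -39.6 kcal/mol, a gap of 0.4 kcal/mol, inside the margin.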